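Notes to self on the ring closure of `C[C:6](=[C:3]=O)/[C:8](C)=[CH:5]/C` to `C[C:6]1=[C:8](C)[CH:5](C)[C:3]1=O`.

Start with what sits where. C3 is the middle carbon of the cumulated unit: double bond to oxygen on one side, double bond to C6 on the other. C6 carries a methyl group and is singly bonded to C8. C8 carries a methyl group too and is doubly bonded to C5. C5 has one hydrogen and one methyl group. The chain of reacting atoms therefore runs C3, C6, C8, C5, with three methyl groups along it and the oxygen hanging off C3.

Now the product. C5 is joined to C3, so a ring closes. As drawn, the product is a four-membered ring with the carbonyl group still on C3. The bookkeeping is simple. C5-C3 forms. C6-C3 drops to a single bond. C6-C8 rises to a double bond. C8-C5 drops to a single bond. Nothing breaks outright. At the saddle point the reacting atoms form a ring of four atoms.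

The saddle point and the minima on both sides of it were optimised at B3LYP-D3(BJ)/def2-SVP; every other level is a single point on those geometries. Questions I want answered for later: how high is the barrier at each level? What does the dispersion term do to it? By how much does the number shift at the level with the triple-zeta basis?

Convention before any energy: the level is B3LYP-D3(BJ)/def2-SVP in the gas phase and the energies are given in electronic energy, unless something else is named; a barrier is counted from the minimum at the reactant end of the path.

For the barriers, on the geometries optimised at B3LYP-D3(BJ)/def2-SVP, the saddle point's and those of the minima on both sides, the barrier in electronic energy above the minimum at the reactant end of the path in the gas phase comes to 21.3 kcal/mol at B3LYP-D3(BJ)/def2-SVP, 21.2 kcal/mol at B3LYP/def2-SVP and 22.9 kcal/mol at ωB97M-V/def2-TZVP.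

Reaction energies, same order of levels. The geometry's own level yields a -6.4 kcal/mol reaction energy in electronic energy between the minima at the two ends of the path at B3LYP-D3(BJ)/def2-SVP in the gas phase. With the dispersion term left out, the closure comes with a -7.0 kcal/mol reaction energy in electronic energy between the minima at the two ends of the path at B3LYP/def2-SVP//B3LYP-D3(BJ)/def2-SVP in the gas phase. The third level has a -8.1 kcal/mol reaction energy in electronic energy between the minima at the two ends of the path at ωB97M-V/def2-TZVP//B3LYP-D3(BJ)/def2-SVP in the gas phase.

Now the shifts against the geometry's own level. On the dispersion question, at B3LYP-D3(BJ)/def2-SVP, in electronic energy, the D3(BJ) dispersion term moves the barrier, counted from the minimum at the reactant end of the path, by 0.1 kcal/mol, which counts as about the same. As for the third level, going from B3LYP-D3(BJ)/def2-SVP to ωB97M-V/def2-TZVP//B3LYP-D3(BJ)/def2-SVP, in electronic energy in the gas phase, raises the barrier, counted from the minimum at the reactant end of the path, by 1.6 kcal/mol.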